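`CO[c:4]1[c:6]([cH:3]cc(n1)OC)-[c:2]1[c:1]2[cH:5]n[nH]c2cc(C(F)(F)F)[cH:7]1`

We begin at the bond that turns, C2-C6 in `CO[c:4]1[c:6]([cH:3]cc(n1)OC)-[c:2]1[c:1]2[cH:5]n[nH]c2cc(C(F)(F)F)[cH:7]1`, case A, which ties a pyridine ring carrying two methoxy groups to the benzene half of an indazole with a trifluoromethyl group on it. In each the step is a turn around the bond that joins two aromatic rings, through the flat form. We keep to a single method for all the geometries and energies on this board. Behind both geometries and energies stands OrbMol v2 (a neural network potential). Of the four atoms beside the axis of case A, C7 bears a hydrogen, C1 belongs to a fused ring, C3 bears a hydrogen and C4 bears a methoxy group. We now swing the indazole past the pyridine and mark which atoms come to meet. At the top of the barrier C1 of case A faces C3 and C7 faces C4. The twist about C2-C6 of case A goes from about 45° in the starting form to 0° at the top of the barrier and to about 50° in the final form. Where C1 of case A passes C3, H5···H3 closes to 1.76 Å at the top of the barrier.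

Beside it we draw `C(c1sccc1)(=O)Nc1c2ss[cH:11][c:16]-2[n:15](-[c:12]2[c:9](cc(c[cH:14]2)OC)OC)[c:10]1=O`, case B, where the axis N15-C12 runs from the nitrogen of a five-membered lactam ring to a benzene ring with two methoxy groups. That lactam ring shares an edge with a second five-membered ring holding two bonded sulfur atoms, and it also carries an amide of thiophene. Around N15-C12 of case B, C9 bears a methoxy group, C14 bears a hydrogen, C16 belongs to a fused ring and C10 bears a carbonyl oxygen. At the top of the barrier C16 of case B faces C14 and C10 faces C9. At the top of the barrier the twist of one ring against the other of case B comes to 4°; it is about 80° in the starting form and about 80° in the final form. Where C16 of case B passes C14, H11···H14 closes to 1.80 Å at the top of the barrier.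

The third drawing is `n1([cH:22][c:20]([c:17]([C@H](c2ccc(cc2Cl)Cl)n2cncc2)c1)-[c:24]1[cH:21]ccc2[c:18]1[cH:19]ccc2)CC`, case C, whose axis C24-C20 joins a naphthalene to a pyrrole with an ethyl group on its nitrogen. The neighbouring pyrrole carbon holds a carbon that carries a dichlorophenyl ring and an imidazole ring. Around C24-C20 of case C, C17 bears a branched alkyl carbon, C22 bears a hydrogen, C18 belongs to a fused ring and C21 bears a hydrogen. In the flat form of case C C18 lines up with C22, and C21 with C17. At the top of the barrier the twist of one ring against the other of case C comes to 5°; it is about 65° in the starting form and about 70° in the final form. Where C18 of case C passes C22, the nearest approach is H19···H22 at 1.72 Å.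

With all three on the board, we ask how the barriers rank. Does a carbonyl oxygen meeting the methoxy group on C9 cost more than a branched carbon meeting the hydrogen on C21, and does that cost more than a methoxy group meeting the hydrogen on C7? We put the energies on one scale for each drawing. Barriers count from the first minimum, in gas-phase electronic energy. We write down a climb of 6.5 kcal/mol to the saddle point for case A. Each barrier comes from one starting conformer only. Beside it we set a barrier of 12.7 kcal/mol for case C. The third entry on our list is a 21.5 kcal/mol barrier for case B. From the lowest barrier to the highest the order is case A, case C, case B.

We also compare the two ends of each turn. The end minus the start of case A is 0.1 kcal/mol, too little to call one the lower. The end of case B lies at 0.1 kcal/mol against the start, which counts as level. The end of case C lies at 0.1 kcal/mol against the start, which counts as level. The molecules differ in more than the groups next to the axis. We leave the thiophene amide of case B and the imidazole of case C circled as a reminder of this. A single transition state was located per molecule, and others may exist. One last note goes beside the numbers on the board. The potential imitates ωB97M-V/def2-TZVPD.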